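Which bonds have to be made and which broken, by atom label, in `Clc1ccc([C:3]#[N+:2][S-:9])cc1.C[C:4]#[C:7]CO>>C[c:4]1[s:9][n:2][c:3](-c2ccc(Cl)cc2)[c:7]1CO`? The step drawn here, read from left to right, is a 1,3-dipolar cycloaddition of a nitrile sulfide to an alkyne. The bonds to make are C3-C7 and S9-C4, and no bond is lost outright. The left side holds two molecules. The nitrile sulfide `[S-:9][N+:2]#[C:3]c1ccc(Cl)cc1` has the atom chain C3, N2, S9: C3 is triple-bonded to N2, N2 carries the formal positive charge, and S9, at the end of the chain, carries the formal negative charge. C3 also bears a benzene ring with a chlorine atom para to C3. The alkyne `C[C:4]#[C:7]CO` has its triple bond between C4 and C7; C4 bears a methyl group and C7 a hydroxymethyl group. The right side holds one molecule, `C[c:4]1[s:9][n:2][c:3](-c2ccc(Cl)cc2)[c:7]1CO`, which has no formal charge. It is a five-membered ring of one sulfur, one nitrogen and three carbons, an isothiazole. The ring has the sequence S9, N2, C3, C7, C4 and back to S9. C3-C7 joins the carbon bearing the chlorophenyl ring to the carbon bearing the hydroxymethyl group, and S9-C4 joins the sulfur to the carbon bearing the methyl group. Written with localised bonds, the ring has C3-N2 and C7-C4 as double bonds, each triple on the left side. On the right side C3, C4 and C7 each have three bonded neighbours, and S9 has two. The energies are electronic, in the gas phase; the geometries come from B3LYP-D3(BJ)/def2-SVP and stay the same at both levels; a reaction energy is the difference between the separate, relaxed molecules of the two sides. The reaction energy of this step is -78.3 kcal/mol at M06-2X/def2-TZVP, -85.7 kcal/mol at ωB97M-V/def2-TZVP: the reaction energy shifts by -7.4 kcal/mol. In this class, with 396 steps counted, the median shift is -6.8 kcal/mol and eight of ten fall between -7.8 kcal/mol and -5.9 kcal/mol; this step, one of those counted, lies inside that span. For a further step in this class, take 6.8 kcal/mol off the value at M06-2X/def2-TZVP, and the result estimates that step's reaction energy at ωB97M-V/def2-TZVP; 1.0 kcal/mol is the margin, that span's farthest reach from its median; it is the shift's spread that the margin measures: how near either level comes to the true value is another matter. On this step: -78.3 kcal/mol less 6.8 kcal/mol gives -85.1 kcal/mol; the value computed at ωB97M-V/def2-TZVP is -85.7 kcal/mol, 0.6 kcal/mol away, inside the margin.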